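`Br[C:9]#[N+:3][O-:4].CS(=O)(=O)[C:1]#[N:8]>>CS(=O)(=O)[c:1]1[o:4][n:3][c:9](Br)[n:8]1`

`Cl[C:9]#[N+:3][O-:4].CS(=O)(=O)[C:1]#[N:8]>>CS(=O)(=O)[c:1]1[o:4][n:3][c:9](Cl)[n:8]1`

Read from left to right, both reactions drawn here are of one class: each is a 1,3-dipolar cycloaddition of a nitrile oxide to a cyano group.

The single change between the two drawings is the halogen on C9: bromine in the bromo member, chlorine in the chloro member. Every other atom is the same in both. One partner is the nitrile oxide, a straight run of C9, N3 and O4, with the halogen on the carbon end, a formal plus charge on N3 and a formal minus charge on O4. The other partner is a cyano group, C1 triple-bonded to N8, with C1 attached to the sulfur of a methylsulfonyl group. In both members two new bonds form: C9-N8 joins the carbon end of the nitrile oxide to the cyano nitrogen, and O4-C1 joins its oxygen to the cyano carbon. Nothing is cut: every link of the two partners stays in place. The halogen therefore sits directly on a reacting atom, C9, which takes on one of the new bonds. The methylsulfonyl group stays on C1 in both members. Each product is a five-membered ring running C1, O4, N3, C9, N8 and back to C1, with two carbons, two nitrogens and one oxygen. It carries the methylsulfonyl group on C1 and the bromine or chlorine on C9.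

Which barrier is the lower is said only for gaps over 1.0 kcal/mol; for either member a barrier is the height above the separated molecules; the numbers compared are electronic energies in the gas phase; the energies at both levels rest on the geometries optimised at B3LYP-D3(BJ)/def2-SVP.

At M06-2X/def2-TZVP the barrier is 11.8 kcal/mol for the bromo member and 10.1 kcal/mol for the chloro member; the gap is 1.7 kcal/mol, and the lower barrier is the chloro member's.

The barriers at ωB97M-V/def2-TZVP are 8.7 kcal/mol for the bromo member and 7.0 kcal/mol for the chloro member; between the two lies a gap of 1.7 kcal/mol, the chloro member being the lower.

Between M06-2X/def2-TZVP and ωB97M-V/def2-TZVP the two barriers move by -3.1 kcal/mol (the bromo member) and -3.1 kcal/mol (the chloro member): taken as the chloro member's barrier less the bromo member's, the gap is -1.7 kcal/mol before the change and after, no move to the tenth.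

For the 60 pairs counted in this class, which 45 reactions make up, a barrier's move has a median size of 2.9 kcal/mol, a gap's move one of 0.3 kcal/mol, and eight of ten gaps move by no more than 0.8 kcal/mol; 42 of the pairs have a gap that is called at M06-2X/def2-TZVP: at ωB97M-V/def2-TZVP the order is kept in 39 of these, turned round in none and too close to call in 3; this pair is one of those counted.

Turning to a further pair of the class, the estimate of the gap at ωB97M-V/def2-TZVP is the gap at M06-2X/def2-TZVP, to within 0.8 kcal/mol in eight cases of ten; a single barrier is another matter: its median move, 2.9 kcal/mol, is at least twice the gap's, 0.3 kcal/mol; these numbers leave aside how near either level comes to the truth.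

The gap of this pair moves by 0.0 kcal/mol, which lies within the 0.8 kcal/mol of eight in ten; the pair's order holds: the chloro member has the lower barrier at M06-2X/def2-TZVP and at ωB97M-V/def2-TZVP.

How often such an estimate holds was counted on some computed cases of the class; for further cases it may hold less often.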